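The cyanomethyl member: `C/[N:7]=[N+:3](\C)[N-:8]C(=O)C(F)(F)F.C[C:9](CC#N)=[CH2:4]>>C[N:7]1[N:3](C)[N:8](C(=O)C(F)(F)F)[CH2:4][C@:9]1(C)CC#N`

The methoxy member: `C/[N:7]=[N+:3](\C)[N-:8]C(=O)C(F)(F)F.CO[C:9](C)=[CH2:4]>>CO[C@@:9]1(C)[N:7](C)[N:3](C)[N:8](C(=O)C(F)(F)F)[CH2:4]1`

Read from left to right, both reactions drawn here are of one class: each is a 1,3-dipolar cycloaddition of an azimine to an alkene.

The single change sits on C9 of the alkene: the cyanomethyl member has a cyanomethyl group there, the methoxy member a methoxy group. In the cyanomethyl member, C9 holds a methylene carbon that carries the cyano group. In the methoxy member, C9 holds the oxygen of the methoxy group. In both alkenes C9 also carries a methyl group, and its double bond runs to C4, a bare methylene end.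

The other partner is the same molecule in both reactions: an azimine, a chain of three nitrogens. N7 carries a methyl group and is double-bonded to N3, which carries a methyl group and the positive charge. N8 carries the negative charge and a trifluoroacetyl group.

The two ends of the nitrogen chain take on the two alkene carbons: N7-C9 forms and N8-C4 forms. No bond breaks. N7-N3 drops to a single bond, and C9-C4 drops to a single bond. C9 gains a bond, which puts the changed group directly on a reacting atom.

Each product is a neutral saturated ring of five atoms: N7, N3, N8, C4 and C9. N7 and N3 keep their methyl groups, N8 keeps the trifluoroacetyl group, and C4 is a ring methylene. C9 is a ring carbon holding its methyl group and the changed group, with one configuration drawn.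

A barrier means, for both members, the height above the separated molecules; which barrier is the lower is said only for gaps over 1.0 kcal/mol; no structure is optimised anew for the other kind of energy: geometries and harmonic frequencies are those of B3LYP-D3(BJ)/def2-SVP; the level B3LYP-D3(BJ)/def2-SVP and the gas phase hold for every barrier here; zero-point-corrected means that the zero-point energy of the harmonic vibrations is added to the electronic energy.

The cyanomethyl member's barrier stands at 2.4 kcal/mol and the methoxy member's at 8.1 kcal/mol in electronic energy: the cyanomethyl member has the lower one, by 5.7 kcal/mol.

For the cyanomethyl member the barrier in the zero-point-corrected energy is 4.0 kcal/mol, for the methoxy member it is 9.1 kcal/mol; the cyanomethyl member's is the lower by 5.1 kcal/mol.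

The cyanomethyl member's barrier moves by +1.6 kcal/mol from electronic energy to the zero-point-corrected energy, the methoxy member's by +1.0 kcal/mol; the gap, the methoxy member's barrier less the cyanomethyl member's, goes from +5.7 kcal/mol to +5.1 kcal/mol: a move of 0.6 kcal/mol.

Across 189 counted pairs of 162 reactions in this class, a barrier's move has a median size of 1.7 kcal/mol, a gap's move one of 0.2 kcal/mol, and eight of ten gaps move by no more than 0.4 kcal/mol; counted over the 117 pairs whose gap is called in electronic energy: the same order in the zero-point-corrected energy in 112, the other order in none, too close to call in 5; this pair is one of those counted.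

When a further pair of the class is taken up, the estimate of the gap in the zero-point-corrected energy is the gap in electronic energy, to within 0.4 kcal/mol in eight cases of ten; a single barrier is another matter: its median move, 1.7 kcal/mol, is at least twice the gap's, 0.2 kcal/mol; the 0.4 kcal/mol comes from the spread of the gaps' moves and holds nothing of the error of the harmonic treatment.

The gap of this pair moves by 0.6 kcal/mol, which lies beyond the 0.4 kcal/mol of eight in ten; the order of the two holds, with the cyanomethyl member the lower in electronic energy as in the zero-point-corrected energy.

How often such an estimate holds was counted on some computed cases of the class; for further cases it may hold less often.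

With the geometries unchanged, a better level, ωB97M-V/def2-TZVP, gives electronic barriers of 11.0 kcal/mol for the cyanomethyl member and 16.9 kcal/mol for the methoxy member.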